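Let us begin with what we can read straight off the board. We draw the two molecules, `CCC[C:5]([CH:3]=[CH2:9])=[CH2:4]` and `N#C[C:1]#[CH:2]`. On the first, the propyl group sits on C5, an inner carbon of the four-carbon unit, and C4 is the methylene end directly attached to C5. The other methylene end, C9, is attached to C3, and C3 carries a single hydrogen. So C5 stands next to one reacting end and two bonds from the other. On the second molecule, the cyano group sits on C1, and its neighbour C2 carries a hydrogen and nothing else. We keep these labels on both paths: C4 and C9 are the two methylene ends, C1 and C2 the two ends of the triple bond.

Two ends meet two ends, and that gives us a fork. One way we call meta: `CCC[C:5]([CH:3]=[CH2:9])=[CH2:4].N#C[C:1]#[CH:2]>>CCC[C:5]1=[CH:3][CH2:9][CH:2]=[C:1](C#N)[CH2:4]1`. Here C9-C2 forms and C4-C1 forms. The other way is para: `CCC[C:5]([CH:3]=[CH2:9])=[CH2:4].N#C[C:1]#[CH:2]>>CCC[C:5]1=[CH:3][CH2:9][C:1](C#N)=[CH:2][CH2:4]1`. Here C9-C1 forms and C4-C2 forms. The products differ in where the cyano group lands, `CCC[C:5]1=[CH:3][CH2:9][CH:2]=[C:1](C#N)[CH2:4]1` on the meta path and `CCC[C:5]1=[CH:3][CH2:9][C:1](C#N)=[CH:2][CH2:4]1` on the para path. In each drawn product C3-C5 rises to a double bond, C1-C2 drops from a triple to a double bond, and C9-C3 and C5-C4 drop to single bonds. Each drawn product holds a six-membered ring.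

The forecaster reasoned that the propyl group on C5 would be a weak electron donor. The forecaster expected the larger coefficient of the top filled orbital on C4 and not on C9. The forecaster expected the cyano group to pull the lowest empty orbital down and to concentrate its coefficient on C2. The forecaster reasoned that the best orbital match would pair C4 with C2 and C9 with C1. The forecaster expected that the para path would have the lower barrier.

Unless the sentence names something else, read every energy as electronic energy at ωB97M-V/def2-TZVP on geometries from B3LYP-D3(BJ)/def2-SVP in the gas phase and every barrier as measured from the separated molecules. The blind forecast that the para path would have the lower barrier does not hold: the barrier in electronic energy above the separated molecules at ωB97M-V/def2-TZVP//B3LYP-D3(BJ)/def2-SVP in the gas phase on the meta path, 18.2 kcal/mol, and that on the para path, 18.8 kcal/mol, are about the same.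

Now we sketch the two saddle points themselves, and we fix our terms for that: by bond order is meant the Wiberg bond order in the IAO basis, by charge the IAO charge, at B3LYP-D3(BJ)/def2-SVP. We take the meta path and look at its two new contacts: C4-C1 at the meta transition state, 2.52 Å, is longer than C9-C2, 2.15 Å. Then we turn to the para path, where C4-C2 at the para transition state, 2.11 Å, is shorter than C9-C1, 2.56 Å. As for progress along the two new bonds of this path, at the para transition state, C4-C2 is further along than C9-C1. Where do the two saddle points sit along their paths? The transition state is early in both paths.

We now write the two barriers next to each other on the board. The barrier in electronic energy above the separated molecules at ωB97M-V/def2-TZVP//B3LYP-D3(BJ)/def2-SVP in the gas phase of the para path and that of the meta path lie 0.6 kcal/mol apart, which counts as about the same. The meta path and the para path lie too close to name a winner.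

And the charge on the two methylene ends, C9 and C4? The two paths are about the same in the charge on C9 and the charge on C4, all at the transition state. Beyond the saddle points we reach the two drawn products, and the reaction energy in electronic energy between the separate, relaxed molecules of the two sides at ωB97M-V/def2-TZVP//B3LYP-D3(BJ)/def2-SVP in the gas phase on the meta path, -69.6 kcal/mol, and that on the para path, -69.6 kcal/mol, are about the same. The board takes one last pair of barriers: the barrier in electronic energy above the separated molecules at B3LYP-D3(BJ)/def2-SVP in the gas phase on the meta path, 11.9 kcal/mol, and that on the para path, 12.2 kcal/mol, are about the same.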